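`N[C:9](=O)[C:8](N)=[O:7]`

Three atoms carry the whole change in connectivity: O7, C8 and C9, and at the saddle point these reacting atoms form a ring of three. In the reactant `N[C:9](=O)[C:8](N)=[O:7]` two amide carbons, C8 and C9, are joined to each other, and O7 is the carbonyl oxygen on C8. In the product `N[C:9](=O)[O:7][C-:8]=[NH2+]` O7 stands between the two carbons.

Which bonds have to change for that? C8-C9 breaks, and O7-C9 forms. C8-O7, drawn double in the reactant, drops to a single bond, and the bond from C8 to its nitrogen, drawn single, rises to a double bond. The carbamoyl group on C9 thus passes from C8 to the neighbouring oxygen. C8 is left with two neighbours, O7 and its nitrogen, and is drawn with a negative formal charge beside a positive nitrogen.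

At what level were the structures found, and from where is the climb counted? The convention comes ahead of any energy: unless something else is named, an energy here is an electronic energy at B3LYP-D3(BJ)/def2-SVP in the gas phase, and a barrier is counted from the minimum at the reactant end of the path.

How high is the saddle point at the level that produced the geometries? For this migration the calculation finds a barrier of 75.7 kcal/mol in electronic energy above the minimum at the reactant end of the path at B3LYP-D3(BJ)/def2-SVP in the gas phase.

Where does the product minimum lie against the reactant minimum? The two ends of the path are separated by a reaction energy of 44.1 kcal/mol in electronic energy between the minima at the two ends of the path at B3LYP-D3(BJ)/def2-SVP in the gas phase.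

What does another level say when it is applied as single points to the same optimised structures? The climb then comes out as a barrier of 72.9 kcal/mol in electronic energy above the minimum at the reactant end of the path at M06-2X/def2-TZVP//B3LYP-D3(BJ)/def2-SVP in the gas phase. As for the shift, set against B3LYP-D3(BJ)/def2-SVP, M06-2X/def2-TZVP//B3LYP-D3(BJ)/def2-SVP lowers the barrier, counted from the minimum at the reactant end of the path, by 2.7 kcal/mol, both in electronic energy in the gas phase. The same single points yield a reaction energy of 40.6 kcal/mol in electronic energy between the minima at the two ends of the path at M06-2X/def2-TZVP//B3LYP-D3(BJ)/def2-SVP in the gas phase.

And the third level, again on the unchanged structures? Here the computed result is a barrier of 72.6 kcal/mol in electronic energy above the minimum at the reactant end of the path at ωB97M-V/def2-TZVP//B3LYP-D3(BJ)/def2-SVP in the gas phase. For the two end points it returns a reaction energy of 40.8 kcal/mol in electronic energy between the minima at the two ends of the path at ωB97M-V/def2-TZVP//B3LYP-D3(BJ)/def2-SVP in the gas phase. What remains is the shift: set against B3LYP-D3(BJ)/def2-SVP, ωB97M-V/def2-TZVP//B3LYP-D3(BJ)/def2-SVP lowers the barrier, counted from the minimum at the reactant end of the path, by 3.1 kcal/mol, both in electronic energy in the gas phase.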